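The bonds that have to be made and broken are read from the drawn reaction `N[C:8](=[CH2:7])[CH:4](N)[OH:6]>>N/[C:8]([CH2:7][OH:6])=[CH:4]\N`: C7-O6 forms and C4-O6 breaks. A class here gathers steps in which the same bonds change; in this step a carbon-oxygen bond forms, a carbon-oxygen bond breaks, a carbon-carbon single bond becomes a double bond and a carbon-carbon double bond becomes a single bond; its fellow members are steps that start from one molecule, from two public data sets, recomputed here. In the steps of one class the same bonds change and the same ones share an atom; the members have at most 10 non-hydrogen atoms.

The reactant is a neutral open chain of three carbons. At one end stands C7, a terminal methylene joined by a double bond to C8. C8, the middle carbon, bears an amino group and is singly bonded to C4. C4, at the other end, bears one hydrogen, a second amino group and the hydroxyl oxygen O6, which puts two heteroatoms on this one carbon. O6 is bonded to C4 and has to reach C7, two bonds away along the chain from C4. In the same step, C7-C8 drops to a single bond and C8-C4 rises to a double bond. At the saddle point the reacting atoms C7, C8, C4 and O6 form a ring of four atoms. The product is an alkene with an amino group on each alkene carbon, drawn cis across the new double bond; C8 also bears a new hydroxymethyl group, whose methylene is C7, and C4 now bears its hydrogen and its amino group.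

The two barriers told here count from the minimum at the reactant end of the path; in this class one molecule passes through the saddle point; all at B3LYP-D3(BJ)/def2-SVP in the gas phase, the geometries and harmonic frequencies too. No vibration is ever at rest; what all of them keep at absolute zero is the zero-point energy, and its change enters the barrier. The electronic barrier of this step, 62.9 kcal/mol, becomes 60.0 kcal/mol with zero-point energy: the correction amounts to -2.9 kcal/mol. 284 steps of the class are counted: their median correction is -2.5 kcal/mol, and four of five run from -3.2 kcal/mol to -1.6 kcal/mol; this step's correction lies inside that range. On a further step of the class take 2.5 kcal/mol off the electronic barrier and keep a margin of 0.9 kcal/mol: that held in at least four of five counted steps. Here: 62.9 kcal/mol less 2.5 kcal/mol leaves 60.4 kcal/mol, against 60.0 kcal/mol computed: 0.4 kcal/mol apart, inside the margin.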